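`C[C@@H]1[C@@H](Br)[C@H:4]2[CH:6]=[CH:2][C@@H:8]1[C:9](=O)[O:5]2>>O=[C:9]=[O:5].C[C@@H]1[C@@H](Br)[CH:4]=[CH:6][CH:2]=[CH:8]1`

`C[C@@H]1[C@@H](C)[C@H:4]2[CH:6]=[CH:2][C@@H:8]1[C:9](=O)[O:5]2>>O=[C:9]=[O:5].C[C@@H]1[C@@H](C)[CH:4]=[CH:6][CH:2]=[CH:8]1`

One class holds both reactions shown: taken from left to right as drawn, either one is a retro-Diels-Alder loss of carbon dioxide from the bicyclic adduct of a 2-pyrone and an alkene.

One group separates the two structures: the bromo member carries a bromine atom where the methyl member carries a methyl group. On the left-hand side of each reaction stands a bridged bicyclic lactone with C4 and C8 as its bridgehead atoms. Three bridges join them: the ring oxygen O5 with the carbonyl carbon C9, the alkene carbons C6 and C2, and two saturated carbons. On the right-hand side stand two molecules: carbon dioxide, which holds C9 and O5, and a six-membered ring with two carbon-carbon double bonds. The bond changes are the same in both members. C8-C9 and C4-O5 break. C8-C2 rises to a double bond, and so does C6-C4. C2-C6 drops to a single bond. O5-C9 rises to a double bond in the carbon dioxide. On the left-hand side, the changed group sits on a saturated carbon bonded to C4, next to an atom whose bonds change. On the right-hand side it stands on that same carbon, still bonded to C4, which is now one end of a double bond.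

One definition serves both members: right-hand side less left-hand side, taken between the separate, relaxed molecules of the two sides; lower means further towards the negative; at 1.0 kcal/mol or less apart, two reaction energies are too close to call; the four reaction energies are electronic energies, computed at B3LYP-D3(BJ)/def2-SVP; reactants and products keep their gas-phase structures, and the solvent model is applied to these in a single-point calculation.

Taken in the gas phase, the reaction energy is -5.8 kcal/mol in the bromo member's case and -2.0 kcal/mol in the methyl member's: the bromo member is lower in reaction energy by 3.8 kcal/mol.

In a conductor-like polarizable continuum model of acetonitrile the bromo member shows a reaction energy of -4.0 kcal/mol, the methyl member one of 1.8 kcal/mol: a difference of 5.8 kcal/mol, and the bromo member lies lower.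

The difference, the methyl member's reaction energy less the bromo member's, is itself a reaction energy: that of a formal exchange, the methyl member's reaction run forwards and the bromo member's run backwards.

As the medium changes, the bromo member's reaction energy shifts by +1.8 kcal/mol, the methyl member's by +3.8 kcal/mol; the difference reads +3.8 kcal/mol in the gas phase and +5.8 kcal/mol in the conductor-like model of acetonitrile and so changes by 2.0 kcal/mol.

From 109 reactions of this class 107 pairs were formed and counted: one reaction energy shifts by 3.6 kcal/mol and a pair's difference by 0.5 kcal/mol (median sizes); in eight pairs out of ten the difference changes by 0.9 kcal/mol at most; 50 pairs can be ranked in the gas phase, and in the conductor-like model of acetonitrile the ranking is unchanged in 41, reversed in none and lost, as too close, in 9; this pair is one of the pairs counted for the class.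

If a pair is a new one of this class, take the difference in the conductor-like model of acetonitrile to be its value in the gas phase: within 0.9 kcal/mol of that value eight times out of ten; the lower member stays the lower in 41 of 50 pairs that can be ranked; single reaction energies are shifted at least twice as much, 3.6 kcal/mol against 0.5 kcal/mol in the median; the counts compare one setting with the other and give no verdict on the continuum model.

For this pair the rule is off by 2.0 kcal/mol, a miss outside the 0.9 kcal/mol that covers eight pairs in ten; the ranking is the same both times: the bromo member lies lower in the gas phase and in the conductor-like model of acetonitrile.

How often such an estimate holds was counted on some computed cases of the class; for further cases it may hold less often.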